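Notes to self, starting from the drawing: `O=C1CC[N+:8](=[CH2:7])[N-:9]1.C[C:1]#[C:5]c1ccc(Cl)cc1>>C[C:1]1=[C:5](c2ccc(Cl)cc2)[CH2:7][N:8]2CCC(=O)[N:9]21`. In the left-hand ring, N8 carries the plus charge and a bare methylene end, C7, double-bonded to it. N9 sits next to N8, carries the minus charge and is bonded to the ring carbonyl carbon. That ring has five atoms. On the alkyne, C1 bears a methyl group and C5 bears a para-chlorophenyl ring. Two bonds form, C7-C5 and N9-C1, and a new five-membered ring closes through C1, C5, C7, N8 and N9. C7-N8 drops to a single bond. C1-C5 is drawn triple on the left and double on the right.

The step drawn here, read from left to right, is a 1,3-dipolar cycloaddition of an azomethine imine to an alkyne.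

The forecaster reasoned that the linear triple bond must bend at both ends in the transition state. It reasoned that the methyl and aryl groups would hinder the approach at both alkyne carbons. The forecaster thought that the carbonyl beside N9 would stabilise that nitrogen and damp the reactivity of the dipole. The forecaster concluded that the barrier would carry these costs. The forecaster judged that trading the triple bond and the carbon-nitrogen double bond for two new sigma bonds and a conjugated alkene would release energy. It reasoned that the bicyclic product would give a little back through the lost delocalization of the dipole.

Now the barrier itself. Energies are given in electronic energy at ωB97M-V/def2-TZVP//B3LYP-D3(BJ)/def2-SVP in the gas phase and a barrier is counted from the separated molecules, unless something else is named. The calculation gives a barrier of 10.5 kcal/mol above the separated molecules, in electronic energy at ωB97M-V/def2-TZVP//B3LYP-D3(BJ)/def2-SVP in the gas phase. The blind forecast of 19.0 kcal/mol for the barrier in electronic energy above the separated molecules at ωB97M-V/def2-TZVP//B3LYP-D3(BJ)/def2-SVP in the gas phase was 8.5 kcal/mol too high.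

Same saddle point, other kinds of energy. Zero-point energy brings a barrier of 11.6 kcal/mol above the separated molecules, in electronic energy with zero-point energy at ωB97M-V/def2-TZVP//B3LYP-D3(BJ)/def2-SVP in the gas phase. Enthalpy gives a barrier of 11.1 kcal/mol above the separated molecules, in enthalpy at ωB97M-V/def2-TZVP//B3LYP-D3(BJ)/def2-SVP in the gas phase.

The free energy of activation is the free energy of the saddle point minus that of the starting molecules, each taken at a stated temperature and standard state. The harmonic treatment gives a barrier of 25.3 kcal/mol above the separated molecules, in free energy (harmonic, 1 atm) at ωB97M-V/def2-TZVP//B3LYP-D3(BJ)/def2-SVP in the gas phase. Treating the low modes after Grimme gives a barrier of 25.7 kcal/mol above the separated molecules, in free energy (low modes after Grimme, 1 atm) at ωB97M-V/def2-TZVP//B3LYP-D3(BJ)/def2-SVP in the gas phase. The standard state is the remaining switch, and it brings a barrier of 23.4 kcal/mol above the separated molecules, in free energy (harmonic, 1 M) at ωB97M-V/def2-TZVP//B3LYP-D3(BJ)/def2-SVP in the gas phase. With the low modes after Grimme, the same switch brings a barrier of 23.8 kcal/mol above the separated molecules, in free energy (low modes after Grimme, 1 M) at ωB97M-V/def2-TZVP//B3LYP-D3(BJ)/def2-SVP in the gas phase.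

Where the step leads. The path ends at a reaction energy of -48.1 kcal/mol between the minima at the two ends of the path, in electronic energy at ωB97M-V/def2-TZVP//B3LYP-D3(BJ)/def2-SVP in the gas phase. The geometry method has a reaction energy of -48.0 kcal/mol between the minima at the two ends of the path, in electronic energy at B3LYP-D3(BJ)/def2-SVP in the gas phase. The separate molecules give a reaction energy of -58.3 kcal/mol between the separate, relaxed molecules of the two sides, in electronic energy at ωB97M-V/def2-TZVP//B3LYP-D3(BJ)/def2-SVP in the gas phase. The blind forecast of -47.0 kcal/mol for the reaction energy in electronic energy between the separate, relaxed molecules of the two sides at ωB97M-V/def2-TZVP//B3LYP-D3(BJ)/def2-SVP in the gas phase was 11.3 kcal/mol too high.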